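Which groups sit on the reacting atoms of `C1CC(C(C2CCC2)[S@@H+:7][SiH2-:9])C1>>C1CC(C(C2CCC2)[S:7][SiH3:9])C1`? The step drawn here, read from left to right, is a shift of a hydrogen from sulfur to silicon in the Lewis adduct of a silylene with a single thiol molecule, the second half of the insertion into the S-H bond, computed in the gas phase.

What does S7 bear in the reactant? It bears three atoms: H7, Si9 and a carbon. That carbon holds one hydrogen and two cyclobutyl rings, each a ring of four carbons with no further group on it.

What does Si9 bear? Beside S7 it carries two hydrogens and no other group.

Where do the formal charges stand? S7 has the positive charge and Si9 the negative one, on neighbouring atoms. H7 stands on the positive end of this pair.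

Which bonds change? The S7-H7 bond breaks and the Si9-H7 bond forms. H7 is the one atom that changes its partner, and its old and new partners are bonded to each other in the reactant.

What is new in the product, `[SiH3:9][S:7]C(C1CCC1)C1CCC1`? Si9 now bears three hydrogens, S7 bears Si9 and the carbon, and neither atom has a formal charge.

Counted from the reactant at its lowest located minimum: electronic energies, gas phase, geometries from B3LYP-D3(BJ)/def2-SVP throughout. Between B3LYP/def2-SVP and B3LYP-D3(BJ)/def2-SVP this step's barrier moves by +1.1 kcal/mol: from 15.0 kcal/mol to 16.1 kcal/mol. In its class the 141 steps computed alike have a median move of +0.7 kcal/mol; the middle eight tenths reach from -0.7 kcal/mol to +2.0 kcal/mol: this step lies inside that span. The class moves by +0.7 kcal/mol in the median, by less than its allowance; on a single step the median may help or not; take what B3LYP/def2-SVP gives for the barrier of a next step computed alike, add the class's median, and the result estimates the B3LYP-D3(BJ)/def2-SVP barrier within an allowance of 1.4 kcal/mol: the sum lay that near in eight of ten or more of the steps counted. With nothing added this step's barriers at B3LYP/def2-SVP and at B3LYP-D3(BJ)/def2-SVP lie 1.1 kcal/mol apart; after the median is added the sum, 15.7 kcal/mol, stands 0.4 kcal/mol away, within the allowance. The 141 steps counted include this step.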